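In `C/[N+:3]([O-:9])=[CH:1]/c1ccc(Cl)cc1.FC(F)[C:2]#[CH:4]>>C[N:3]1[O:9][C:2](C(F)F)=[CH:4][C@@H:1]1c1ccc(Cl)cc1`, C1 carries the chlorophenyl ring and a hydrogen, and its neighbour N3 carries the methyl group and O9. On the alkyne, C2 carries the difluoromethyl group and C4 carries a hydrogen.

The step drawn here, read from left to right, is a 1,3-dipolar cycloaddition of a nitrone to an alkyne.

C1-C4 and O9-C2 form, C1-N3 drops to a single bond, and C2-C4 drops to a double bond. The product is a five-membered ring that holds N3, O9, C2, C4 and C1. O9 lands on the carbon that bears the difluoromethyl group.

The forecaster reasoned that the difluoromethyl group on C2 would lower the empty orbital of the alkyne. It expected that orbital to come closer to the filled orbital of the nitrone. The forecaster thought the chlorophenyl group on C1 would do little for the rate. The forecaster judged that an alkyne would be a slightly slower partner than an alkene, and it reasoned that this pull on the triple bond would make up for that. The forecaster reasoned that two pi bonds would be traded for two new single bonds with a carbon-carbon double bond left over. It thought that the weak nitrogen-oxygen bond and the lost aryl conjugation would cost something, but it reasoned that addition to a triple bond would release more energy than addition to a double bond.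

How high is the climb to the saddle point? Here the level is ωB97M-V/def2-TZVP//B3LYP-D3(BJ)/def2-SVP in the gas phase, energies are told in electronic energy and a barrier is measured from the separated molecules, save where something else is named. On that footing the climb comes out as a barrier of 11.7 kcal/mol in electronic energy above the separated molecules at ωB97M-V/def2-TZVP//B3LYP-D3(BJ)/def2-SVP in the gas phase. The blind forecast of 16.0 kcal/mol for the barrier in electronic energy above the separated molecules at ωB97M-V/def2-TZVP//B3LYP-D3(BJ)/def2-SVP in the gas phase lies 4.3 kcal/mol over the calculated value.

A synthetic chemist will want to see that figure in other kinds of energy. With zero-point energy included, the figure stands at a barrier of 12.5 kcal/mol in electronic energy with zero-point energy above the separated molecules at ωB97M-V/def2-TZVP//B3LYP-D3(BJ)/def2-SVP in the gas phase.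

The enthalpy of activation is the heat taken up at constant pressure in going from the separated molecules to the saddle point. Here the calculation has a barrier of 12.1 kcal/mol in enthalpy above the separated molecules at ωB97M-V/def2-TZVP//B3LYP-D3(BJ)/def2-SVP in the gas phase.

Free energy comes next, with a barrier of 25.0 kcal/mol in free energy (harmonic, 1 atm) above the separated molecules at ωB97M-V/def2-TZVP//B3LYP-D3(BJ)/def2-SVP in the gas phase. Treating the low modes after Grimme leads to a barrier of 26.1 kcal/mol in free energy (low modes after Grimme, 1 atm) above the separated molecules at ωB97M-V/def2-TZVP//B3LYP-D3(BJ)/def2-SVP in the gas phase. On the other standard state comes a barrier of 23.1 kcal/mol in free energy (harmonic, 1 M) above the separated molecules at ωB97M-V/def2-TZVP//B3LYP-D3(BJ)/def2-SVP in the gas phase, and beside it stands a barrier of 24.2 kcal/mol in free energy (low modes after Grimme, 1 M) above the separated molecules at ωB97M-V/def2-TZVP//B3LYP-D3(BJ)/def2-SVP in the gas phase.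

Now to where the step leads. The path closes with a reaction energy that comes to -42.1 kcal/mol in electronic energy between the minima at the two ends of the path at ωB97M-V/def2-TZVP//B3LYP-D3(BJ)/def2-SVP in the gas phase. The calculation also shows a reaction energy that comes to -35.8 kcal/mol in electronic energy between the minima at the two ends of the path at B3LYP-D3(BJ)/def2-SVP in the gas phase. The same step has a reaction energy that comes to -49.5 kcal/mol in electronic energy between the separate, relaxed molecules of the two sides at ωB97M-V/def2-TZVP//B3LYP-D3(BJ)/def2-SVP in the gas phase. The blind forecast of -43.0 kcal/mol for the reaction energy in electronic energy between the separate, relaxed molecules of the two sides at ωB97M-V/def2-TZVP//B3LYP-D3(BJ)/def2-SVP in the gas phase lies 6.5 kcal/mol over the calculated value.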